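The forecaster saw the structures and the bonds that change, and it saw no number from any calculation. The reaction as drawn is `c1c(/C=C/C(=N/NC(=O)[C@H](N[c:3]2[cH:8][cH:9]c(cc2)OC)CC)C)cccc1.[CH3:5]>>c1cccc(/C=C/C(C)=N/NC(=O)[C@H](N[C:3]2=CC=C([CH:9][C@@H:8]2[CH3:5])OC)CC)c1`.

The step is an attack of a small carbon radical on a ring carbon of a six-membered aromatic ring.

One bond forms, C8-C5, between the methyl carbon C5 and the ring carbon C8. C8 is bonded to C3, which bears the nitrogen of the side chain, and to C9, which is bonded to the carbon bearing the methoxy group. In the product as drawn, C8 carries the methyl group and one hydrogen, and the unpaired electron is drawn on C9.

What barrier should this step have? The forecaster reasoned that the unpaired electron should spread over the ring of the adduct. It thought the nitrogen lone pair on C3 would give some stabilization. It judged that the methoxy group would help little. The forecaster judged the methyl radical nearly neutral in polarity, so the ring should neither speed nor slow the attack strongly. The electronic barrier should thus stay close to that for addition to a simple benzene ring, perhaps slightly lower. The forecaster reasoned that bringing two separate species together should cost translational and rotational entropy, partly offset by new low modes. The free-energy barrier should thus hold the electronic part plus this cost.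

And the transition state? The forecaster expected it to be early, with the step trading the ring's aromatic character for a carbon-carbon bond. C8-C5 should remain long there.

Now the energies. In what follows, barriers start from the separated molecules, in gas-phase free energy (298 K, 1 atm, low modes treated after Grimme).

The source of the energies and geometries is OrbMol v2, a neural network potential.

How high is the climb? The calculation arrives at a barrier of 18.5 kcal/mol. The blind forecast of 18.0 kcal/mol for the barrier ended up 0.5 kcal/mol too low. The barrier comes from one initial conformer.

For the balance of the whole step, the computed value is a -6.7 kcal/mol reaction energy between the separated, relaxed molecules of both sides.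

What do the bonds around C8 look like? The ring has C8-C9 at 1.39 Å at the start of the path and C3-C8 at 1.39 Å at the start of the path. On the other side of the reaction, the optimised structure has C8-C5 of length 1.54 Å in the path's last minimum, C8-C9 at 1.50 Å at the product end and C3-C8 at 1.50 Å at the path's product end.

The saddle point remains. Its ring carries C8-C9 measuring 1.41 Å in the transition structure and C3-C8 at 1.42 Å in the transition state. Between the methyl carbon and the ring, the computation yields C8-C5 measuring 2.21 Å in the transition state. The forecast of 2.27 Å for C8-C5 lay 0.06 Å too long. The potential imitates ωB97M-V/def2-TZVPD. The energy of the separated reactants was raised by four tenths of a kcal/mol, to agree with DFT on steps of this kind.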